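`[BH3-:7][NH3+:4].Fc1c(F)c(F)c([C:6](C(F)(F)F)=[O:5])c(F)c1F`

We have two bonds to make, H4-O5 and H7-C6, and two to break, H4-N4 and B7-H7, and the whole change as drawn is `[BH3-:7][NH3+:4].Fc1c(F)c(F)c([C:6](C(F)(F)F)=[O:5])c(F)c1F>>[BH2:7][NH2:4].Fc1c(F)c(F)c([C@H:6](C(F)(F)F)[OH:5])c(F)c1F`. The step drawn here, read from left to right, is a transfer of two hydrogens from an amine borane to a carbonyl group.

Let us read the left side slowly. In the amine borane `[BH3-:7][NH3+:4]`, B7 and N4 are bonded to each other, N4 carries a formal positive charge and B7 a formal negative charge, and each of the two holds three hydrogens, with H4 on N4 and H7 on B7. In the carbonyl compound `[O:5]=[C:6](c1c(F)c(F)c(F)c(F)c1F)C(F)(F)F`, C6 is double-bonded to O5, and C6 also bears a trifluoromethyl group and a benzene ring with five fluorine atoms.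

Now the right side. In `[OH:5][C@H:6](c1c(F)c(F)c(F)c(F)c1F)C(F)(F)F`, the former H7 stands on C6 and the former H4 stands on O5, and C6-O5 drops to a single bond. C6 there holds four different groups: the former H7, O5, the trifluoromethyl group and the ring. In `[BH2:7][NH2:4]`, B7 and N4 are still bonded, and each of them holds two hydrogens. So H4 passes from N4 to O5, and H7 passes from B7 to C6.

Two conventions go on the board now. Unless something else is named, an energy here is an electronic energy at B3LYP-D3(BJ)/def2-SVP in the gas phase, and a barrier is counted from the complex of the two partners. The bond orders are of Wiberg's kind, in the IAO basis.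

Where on the path does the transition state lie? The transition state lies at 46% of the stretch of the path in which the bonds change. Judged by how far the bond changes have come, the transition state is early.

How high is the barrier for this exchange of partners? In the calculation the climb comes out as a 5.9 kcal/mol barrier in electronic energy above the complex of the two partners at B3LYP-D3(BJ)/def2-SVP in the gas phase. Beside it stands an 8.9 kcal/mol barrier in electronic energy above the complex of the two partners at ωB97M-V/def2-TZVP//B3LYP-D3(BJ)/def2-SVP in the gas phase.

Of the two bonds that break, which has come further at the transition state? B7-H7 is further along than H4-N4 at the transition state. And of B7-H7 and H4-O5? At the transition state, H4-O5 is less advanced than B7-H7. And of H7-C6 and H4-N4? At the transition state, H4-N4 is less advanced than H7-C6.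

The path has a single stage.

We walk along the path and watch H4 and H7 against their old and new partners. 50% into the stretch of the path in which the bonds change, the electronic energy at B3LYP-D3(BJ)/def2-SVP in the gas phase stands at 5.7 kcal/mol above the complex of the two partners; H4-O5 is 1.40 Å long (bond order 0.28), H7-C6 is 1.34 Å long (0.48), H4-N4 is 1.14 Å long (0.61), B7-H7 is 1.42 Å long (0.43).

We stay with H4 and H7 and move on along the path. 96% into that stretch the energy stands at -14.2 kcal/mol; H4-O5 is 0.98 Å long (bond order 0.78), H7-C6 is 1.11 Å long (0.84), H4-N4 is 1.89 Å long (0.09), B7-H7 is 1.84 Å long (0.07).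

The point at 96% of that stretch is not the path's end: its energy stands 8.0 kcal/mol above the minimum at the product end of the path. The calculation gives a -22.2 kcal/mol reaction energy in electronic energy between the minima at the two ends of the path at B3LYP-D3(BJ)/def2-SVP in the gas phase.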